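Look at what sits on the reacting atoms in `CC(C)C1([S@H+:6][Si-:5](C)C)CC1>>CC(C)C1([S:6][SiH:5](C)C)CC1`. Si5 carries two methyl groups and is bonded to S6. S6 carries H6. You also see a three-membered carbon ring, and one of its carbons bears an isopropyl group. That same ring carbon is the neighbour of S6. On the left, S6 is drawn with a plus charge and Si5 with a minus charge; on the right, you find neither charge drawn.

As drawn, from left to right, this step is a shift of a hydrogen from sulfur to silicon in the Lewis adduct of a silylene with a single thiol molecule, the second half of the insertion into the S-H bond, computed in the gas phase.

What has to happen? Si5-H6 forms and S6-H6 breaks. The drawing has a single line between Si5 and S6 on both sides. That leaves you several open questions. How far does H6 stand from each neighbour at the saddle point? Has one bond got further than the other? Which atom gives electrons? And how high is the climb?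

Start with H6. The left end of the path has an S6-H6 distance of 1.35 Å at the reactant end of the path. The saddle point, with a single imaginary frequency of 823i cm-1, has lengths of 1.69 Å for Si5-H6 and 1.62 Å for S6-H6 at the transition state. The right end has an Si5-H6 distance of 1.50 Å at the product end of the path.

How far has each bond come? To read the next numbers, note that the charges are IAO charges and the bond orders are of Wiberg's kind, in the IAO basis, at B3LYP-D3(BJ)/def2-SVP. The saddle point has Si5-H6 with a bond order of 0.51 at the transition state and S6-H6 with a bond order of 0.45. Si5-H6 stands at 57% of its change in bond order, and S6-H6 stands at 56% of its change in bond order. So has either bond got further? Si5-H6 and S6-H6 are about equally far along at the transition state. And the link between silicon and sulfur? The calculation finds Si5-S6 with a bond order of 0.66 at the transition state.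

Now the electrons: which atom gives them up as H6 crosses over? Si5 has 0.27 e on Si5 at the reactant end of the path and 0.52 e on Si5 at the transition state. S6 has 0.17 e on S6 at the reactant end of the path and -0.09 e on S6 at the transition state. H6 has 0.10 e on H6 at the reactant end of the path and 0.05 e on H6 at the transition state.

Where between the two ends does this structure lie? The saddle point is central, and the path runs in one stage.

Time for the energies. Here energies are given in electronic energy with zero-point energy at ωB97M-V/def2-TZVP//B3LYP-D3(BJ)/def2-SVP in the gas phase and a barrier is counted from the reactant at its lowest located minimum, unless something else is named. How high is the climb, then? The calculation puts a 13.6 kcal/mol barrier at ωB97M-V/def2-TZVP//B3LYP-D3(BJ)/def2-SVP in the gas phase, in electronic energy with zero-point energy, above the reactant at its lowest located minimum in front of you. And where does the step end? It closes with a reaction energy of -53.2 kcal/mol at ωB97M-V/def2-TZVP//B3LYP-D3(BJ)/def2-SVP in the gas phase, in electronic energy with zero-point energy, between the reactant and the product, each at its lowest located minimum.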